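The bonds to be made and broken are read from the labelled atoms of `FC(F)(F)[C:9]#[N+:7][O-:5].C[C:4](c1ncco1)=[O:8]>>C[C@:4]1(c2ncco2)[O:5][N:7]=[C:9](C(F)(F)F)[O:8]1`. The step drawn here, read from left to right, is a 1,3-dipolar cycloaddition of a nitrile oxide to a carbonyl group. Two bonds form, C9-O8 and O5-C4, and no bond between the labelled atoms breaks outright. C9-N7 drops from the triple bond of the nitrile oxide to a double bond, and O8-C4 drops from the double bond of the ketone to a single bond. The nitrile oxide `[O-:5][N+:7]#[C:9]C(F)(F)F` contributes the three-atom unit C9, N7 and O5, with a formal positive charge on N7 and a formal negative charge on O5. Its carbon C9 bears a trifluoromethyl group, and O5 is bonded to N7 alone. The ketone `C[C:4](=[O:8])c1ncco1` has its carbonyl carbon C4 between a methyl group and an oxazole ring, and O8 is the carbonyl oxygen. The oxazole ring is attached to C4 through the ring carbon that stands between the ring nitrogen and the ring oxygen. None of the bonds of that ring is among those that change. The pairing places the oxygen end of the nitrile oxide on the carbonyl carbon and the carbon end of the nitrile oxide on the carbonyl oxygen. At the saddle point the reacting atoms form a ring of five atoms. The product `C[C@:4]1(c2ncco2)[O:5][N:7]=[C:9](C(F)(F)F)[O:8]1` contains a new uncharged five-membered ring of C4, O5, N7, C9 and O8. In it C4 bears the methyl group, the oxazole ring and the two ring oxygens, and it is drawn as a stereocentre of one configuration, while C9 bears the trifluoromethyl group and O8 and is double-bonded to N7. Barriers from the separated molecules, in electronic energy, in the gas phase, on geometries optimised at B3LYP-D3(BJ)/def2-SVP. The barrier of this step: 17.8 kcal/mol at M06-2X/def2-TZVP; 14.6 kcal/mol at ωB97M-V/def2-TZVP; the move, -3.2 kcal/mol. The class's own record, 53 steps computed alike: a median move of -3.3 kcal/mol, eight of ten from -3.7 kcal/mol to -2.6 kcal/mol: this step lies inside that span. In eight of ten or more of these steps the class's median, added to the barrier at M06-2X/def2-TZVP, gave the barrier at ωB97M-V/def2-TZVP to within 0.7 kcal/mol: on a next step of the class computed alike allow for that much. This step's own sum, 14.5 kcal/mol, misses its barrier at ωB97M-V/def2-TZVP by 0.1 kcal/mol: within the allowance; with nothing added the two barriers lie 3.2 kcal/mol apart; this step is itself among the 53 steps counted.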